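`O=C[C@@:4]1(C(F)(F)F)[CH2:5][C:2](=O)[O:8]1`

C5-C2 and C4-O8 are the two bonds that have to break in `O=C[C@@:4]1(C(F)(F)F)[CH2:5][C:2](=O)[O:8]1>>O=C[C:4](C(F)(F)F)=[CH2:5].O=[C:2]=[O:8]`. As drawn, from left to right, this step is a loss of carbon dioxide from a beta-lactone ([2+2] cycloreversion to an alkene).

What is the reactant? It is a four-membered ring of C4, C5, C2 and O8, a cyclic ester. C2 is the carbonyl carbon of that ester, bonded to O8 in the ring and doubly bonded to a second oxygen outside it. C5 is a methylene carbon between C2 and C4. C4 is a stereocentre, bearing O8, C5, a trifluoromethyl group and a formyl group.

Where does the ring come apart? C5-C2 breaks, and C4-O8 breaks. These are opposite edges of the ring, and no new bond joins atoms that were apart.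

What do the two fragments become? C2 departs with O8 and the outer oxygen as carbon dioxide, and O8-C2 rises to a double bond. In the other product, C5-C4 rises to a double bond. That product is an alkene with a methylene end at C5, and C4 is no stereocentre in it.

Every structure stays as optimised in the gas phase; a solvent model changes the energy alone; barriers are heights above the reactant at its lowest located minimum; every barrier here is an electronic energy at B3LYP-D3(BJ)/def2-SVP.

For this step a barrier of 40.7 kcal/mol in the gas phase stands beside one of 40.8 kcal/mol in a conductor-like polarizable continuum model of toluene; that makes a shift of +0.1 kcal/mol.

Looking at all 172 counted steps of this class, eight of ten shifts lie from -3.5 kcal/mol to -0.3 kcal/mol, around a median of -2.1 kcal/mol; this step belongs to those counted and lies above that span.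

As for a further step of this class, the class's rule gives that step's barrier in the conductor-like model of toluene as the one in the gas phase less 2.1 kcal/mol; the margin on that is 1.8 kcal/mol, the span's greatest distance from the median; the margin tells how well the one medium's barrier can stand in for the other's, nothing on the continuum model's accuracy; with 1.8 kcal/mol of margin on 2.1 kcal/mol, eight cases of ten share the sign of the shift, while its size runs from -3.5 kcal/mol to -0.3 kcal/mol.

Worked through for this step, 40.7 kcal/mol less 2.1 kcal/mol equals 38.6 kcal/mol, beside 40.8 kcal/mol computed in the conductor-like model of toluene, and that leaves 2.2 kcal/mol, outside the margin; had nothing been taken off, only 0.1 kcal/mol would lie between the two: this step is served better without the rule.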